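On seeing the structures, the forecaster thought of an alcohol adding across the two ends of an unsaturated four-atom chain. What the drawings show can be read directly. Partner A is `C[OH:1]`, which bears O1 and H1, and partner B is `[H]/[N:2]=[CH:9]/[N:5]=[N:4]\C`, which bears N2, N4, N5 and C9. In partner B the atoms N2, C9, N5 and N4 lie in a row, with a methyl group on N4. The O1-H1 bond breaks, the N2-H1 bond forms, and the N4-O1 bond forms. The drawn double bonds shift accordingly: N4-N5 drops to a single bond, C9-N5 rises to a double bond, and N2-C9 drops to a single bond. The reacting atoms O1, H1, N2, C9, N5 and N4 form a ring of six atoms at the transition state.

The forecaster reasoned that the oxygen of the alcohol should be a weak nucleophile and that the methyl-bearing nitrogen should be a reluctant electrophile. It reasoned that the transfer of the hydrogen to the imine nitrogen would be the easier part of the event, and that this transfer would make the far end of the chain more willing to accept the oxygen. The forecaster argued that the new nitrogen-oxygen bond should be weak beside the oxygen-hydrogen bond given up, so that the step would gain next to nothing in energy. The barrier was expected to lie where uncatalysed alcohol additions to polarised multiple bonds usually lie, and the cyclic arrangement was expected to bring it down somewhat. The forecaster concluded that the weak nitrogen-oxygen bond would have to be built up considerably before the energy turned over. The transition state should then look like the product, with the oxygen-hydrogen distance stretched and the nitrogen-oxygen distance already close to bonding range.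

The calculated geometry comes before the energies. In the reactant complex the optimised structure has O1-H1 measuring 0.98 Å at the reactant end of the path. At the saddle point the same bond appears as O1-H1 measuring 1.24 Å at the transition state. The forecast of 1.20 Å for O1-H1 came out 0.04 Å too short, which counts as a hit. The hydrogen is then found between its two partners, with N2-H1 measuring 1.24 Å. The heavy-atom contact is the other distance of interest, and the saddle point shows N4-O1 measuring 2.01 Å, against N4-O1 measuring 1.46 Å at the product end of the path. For this contact, the blind forecast of 1.85 Å for N4-O1 at the transition state came out 0.16 Å too short.

The height of the saddle point needs a convention: energies are given in electronic energy at ωB97M-V/def2-TZVP//B3LYP-D3(BJ)/def2-SVP in the gas phase, unless something else is named, and a barrier is counted from the complex of the two partners. The calculation finds a 31.1 kcal/mol barrier in electronic energy above the complex of the two partners at ωB97M-V/def2-TZVP//B3LYP-D3(BJ)/def2-SVP in the gas phase. The blind forecast of 31.0 kcal/mol for the barrier in electronic energy above the complex of the two partners at ωB97M-V/def2-TZVP//B3LYP-D3(BJ)/def2-SVP in the gas phase came out 0.1 kcal/mol too low, which counts as a hit. The two minima are separated by a reaction energy of 3.6 kcal/mol in electronic energy between the minima at the two ends of the path at ωB97M-V/def2-TZVP//B3LYP-D3(BJ)/def2-SVP in the gas phase.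

How far each bond has come is a matter of bond orders, and the charges are IAO charges and the bond orders are of Wiberg's kind, in the IAO basis, at B3LYP-D3(BJ)/def2-SVP. For the hydrogen transfer, N2-H1 stands at 51% of its change in bond order at the transition state, and O1-H1 stands at 51% of its change in bond order. For the nitrogen-oxygen bond, N4-O1 stands at 43% of its change in bond order. Across the set, on average the three forming and breaking bonds stand at 48% of their change in bond order. As to the place of the saddle point on the path, the blind forecast that the transition state would be late does not hold: the transition state is central.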